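`O[C:8](O)=[CH2:7].O=[CH:6][CH3:4]`

Four atoms make up the ring at the saddle point: C8, C7, C6 and C4. All the bond changes of `O[C:8](O)=[CH2:7].O=[CH:6][CH3:4]>>O=[CH:6][CH2:7][C:8](O)(O)[CH3:4]` happen around that ring. The partners are `[CH2:7]=[C:8](O)O`, with two hydroxyl groups on C8 and a methylene end at C7, and `[CH3:4][CH:6]=O`, whose methyl carbon C4 is attached to the aldehyde carbon C6. Reading the product `[CH3:4][C:8](O)(O)[CH2:7][CH:6]=O` against them: C4-C6 breaks, C8-C4 forms, C7-C6 forms. The double bond C8-C7 drops to a single bond. In effect the methyl group and the formyl group of one molecule end up on the two carbons of the other molecule's double bond, methyl on C8 and formyl on C7.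

The saddle point and the minima on both sides were optimised at B3LYP-D3(BJ)/def2-SVP; the other two levels are single points on those geometries. Note to self on conventions: what follows is electronic energy at B3LYP-D3(BJ)/def2-SVP in the gas phase wherever nothing else is named, with each barrier counted from the separated molecules.

Questions for these notes. How much of the barrier at the geometry's own level is the dispersion term? What does going to the other level with its own basis set do to the barrier? How high is the barrier at each of the three levels?

Shifts before absolute values. For the dispersion term, the calculation finds that at B3LYP-D3(BJ)/def2-SVP, in electronic energy, the D3(BJ) dispersion term lowers the barrier, counted from the separated molecules, by 5.4 kcal/mol. For the change of level, going from B3LYP-D3(BJ)/def2-SVP to ωB97M-V/def2-TZVP//B3LYP-D3(BJ)/def2-SVP, in electronic energy in the gas phase, raises the barrier, counted from the separated molecules, by 5.3 kcal/mol.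

Now the barriers themselves, computed for this one four-atom ring: on the geometries optimised at B3LYP-D3(BJ)/def2-SVP, the saddle point's and those of the minima on both sides, the barrier in electronic energy above the separated molecules in the gas phase comes to 52.2 kcal/mol at B3LYP-D3(BJ)/def2-SVP, 57.6 kcal/mol at B3LYP/def2-SVP and 57.5 kcal/mol at ωB97M-V/def2-TZVP.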